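Which bonds have to be made, and which lost, to turn the two molecules on the left of `N#CC[N:6]=[N+:2]=[N-:4].C1CC1[C:9]#[CH:1]>>N#CC[n:6]1[n:2][n:4][cH:1][c:9]1C1CC1` into the single molecule on the right?

The step drawn here, read from left to right, is a 1,3-dipolar cycloaddition of an azide to an alkyne.

Two bonds form, N6-C9 and N4-C1, and every atom of both starting molecules stands in the product. The azide `N#CC[N:6]=[N+:2]=[N-:4]` is a chain of three nitrogens, N6, N2 and N4, drawn with a positive charge on N2 and a negative charge on N4. Its end N6 carries a cyanomethyl group, a methylene bearing the cyano group, while N4 carries no substituent. The alkyne `[CH:1]#[C:9]C1CC1` has its triple bond between C9 and C1: C9 carries a cyclopropyl group and C1 a hydrogen. The new bonds pair the two substituted atoms, N6 and C9, and the remaining ends, N4 and the hydrogen-bearing C1. The product `N#CC[n:6]1[n:2][n:4][cH:1][c:9]1C1CC1` is a neutral five-membered ring of three nitrogens and two carbons, a triazole. Both formal charges of the azide are gone on this side. The triple bond of the alkyne is gone as well: C9-C1 is drawn there as a ring bond. N6-N2 and N2-N4, double bonds in the azide, are likewise ring bonds of the product.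

Each reaction energy is the difference between the separate, relaxed molecules of the two sides: what the product side has, less what the reactant side has; in this class two molecules become one; the geometries, the harmonic frequencies and the energies all come from one level, B3LYP-D3(BJ)/def2-SVP in the gas phase. For this step the calculation gives a reaction energy of -75.2 kcal/mol in electronic energy and of -70.1 kcal/mol with zero-point energy: its correction is +5.1 kcal/mol. The correction is a change in zero-point energy, the energy that every vibration keeps even at absolute zero: one molecule made from two has more vibrations than the two had together. Whatever the class, over 22,029 computed steps in which two molecules become one, the largest with 28 non-hydrogen atoms, the middle one of the corrections is +4.5 kcal/mol; four in five stay between +3.4 kcal/mol and +5.6 kcal/mol; so a step of no known class is estimated by its electronic reaction energy plus 4.5 kcal/mol, with 1.1 kcal/mol as the margin. That count is mostly of cycloadditions, though, and a whole class of any kind can lie outside its margin. +4.9 kcal/mol is the median correction of 427 counted steps of this one class; four in five of them lie from +4.3 kcal/mol to +5.3 kcal/mol; the step told here stands inside that range. To estimate the reaction energy with zero-point energy of a further step of this class, add 4.9 kcal/mol to its electronic reaction energy and allow 0.6 kcal/mol (how far that range reaches from its median); the margins told here describe the correction's spread, not the reaction energy's accuracy. On this step, by the count of molecules alone, -75.2 kcal/mol plus 4.5 kcal/mol gives -70.7 kcal/mol, 0.6 kcal/mol from the computed -70.1 kcal/mol: inside the count's margin of 1.1 kcal/mol. With the class known, -75.2 kcal/mol plus 4.9 kcal/mol comes to -70.3 kcal/mol, which leaves 0.2 kcal/mol to the computed -70.1 kcal/mol, inside the class's margin of 0.6 kcal/mol; here the class's rule comes nearer.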